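For the step `CC(=O)[N:9]=[S@:6](c1cccc(Cl)c1)[CH2:2][C:1](C)=[CH2:8]>>CC(=O)[N:9]([CH2:8][C:1](C)=[CH2:2])[S:6]c1cccc(Cl)c1`, which bonds change, and how far apart do the barriers from two kinds of calculation lie for this step and for its class?

C8-N9 has to form and C2-S6 has to break. As drawn, from left to right, this step is a [2,3] rearrangement of an allyl sulfilimine to an N-allyl sulfenamide. The reactant `[CH2:8]=[C:1](C)[CH2:2][S@:6](=[N:9]C(C)=O)c1cccc(Cl)c1` is built around the sulfur S6, which is drawn as a stereocentre and carries three groups: N9 through a double bond, an aryl ring with a chlorine meta to the sulfur-bearing carbon, and the methylene carbon C2. N9 bears an acetyl group, which places a carbonyl directly on the nitrogen that is to react. C2 is joined to C1, and C1 bears a methyl group and a double bond to the terminal methylene carbon C8. The reacting atoms therefore form an open chain of five, running N9, S6, C2, C1, C8, with nitrogen at one end and the alkene terminus at the other. C8-N9 forms between those two ends, and C2-S6 breaks inside the chain. C1-C2 rises to a double bond, and C8-C1 drops to a single bond. In the product `[CH2:2]=[C:1](C)[CH2:8][N:9]([S:6]c1cccc(Cl)c1)C(C)=O`, N9 is an amide nitrogen bearing C8 as its new substituent and joined to S6 by a single bond. S6 now has two neighbours, N9 and the aryl ring, and is no longer a stereocentre, while C2 has become the terminal methylene carbon of the new alkene.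

Counted from the reactant at its lowest located minimum: electronic energies, gas phase, geometries from B3LYP-D3(BJ)/def2-SVP throughout. This step's barrier is 11.0 kcal/mol at B3LYP-D3(BJ)/def2-SVP and 22.5 kcal/mol at ωB97M-V/def2-TZVP: it moves by +11.5 kcal/mol. Computed alike, 70 steps of its class show a median move of +10.6 kcal/mol; eight of ten are found in the span from +9.0 kcal/mol to +12.0 kcal/mol: this step lies inside that span. For a next step computed alike, put the ωB97M-V/def2-TZVP barrier at the B3LYP-D3(BJ)/def2-SVP barrier plus the class's median, allowance 1.6 kcal/mol: for eight of ten or more of the counted steps the allowance was enough. If nothing is added, this step's barrier at B3LYP-D3(BJ)/def2-SVP is 11.5 kcal/mol off the one at ωB97M-V/def2-TZVP; with the median added the sum reads 21.6 kcal/mol and misses by 0.9 kcal/mol: within the allowance. This step is one of the 70 steps counted.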